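`C[C-:4]([CH:9]=[CH2:2])[N+:6](c1ccccc1F)=[CH2:5]`

The one bond we have to make is C5-C2, and the drawing has no bond that breaks outright: `C[C-:4]([CH:9]=[CH2:2])[N+:6](c1ccccc1F)=[CH2:5]>>C[C:4]1=[CH:9][CH2:2][CH2:5][N:6]1c1ccccc1F`. As drawn, from left to right, this step is a 1,5-electrocyclisation of a C-vinyl azomethine ylide.

Let us read the rest off the board. C5 is the methylene end on N6, drawn with a double bond to a positively charged nitrogen. C2 is the terminal carbon of the vinyl group. That vinyl group hangs on C4, the carbon with the formal negative charge, which also bears a methyl group. N6 carries a phenyl ring with a fluorine on the carbon next to its point of attachment. The product is drawn with a five-membered ring that holds the nitrogen, and it has no formal charges. The drawn pi bonds move as well: C4-C9 rises to a double bond, C9-C2 drops to a single bond, and N6-C5 drops to a single bond.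

What the drawing leaves open is how all this is spread along the path. Do the bonds change in one go, or in separate stages? How far apart are C5 and C2 at the saddle point, and how much of the new bond exists there? Where do the neighbouring bonds stand at that moment? And does charge move at the two ends of the new bond?

Along the path the bonds change in one stage. The calculation locates the saddle point with C5-C2 measuring 2.52 Å at the transition state, and the path ends with C5-C2 measuring 1.55 Å at the product end of the path.

Now to bond orders and charges: bond orders are Wiberg bond orders in the IAO basis and charges are IAO charges, at B3LYP-D3(BJ)/def2-SVP. The optimised saddle structure has a bond order of 0.40 for C5-C2 at the transition state, and C5-C2 stands at 26% of its change in bond order. This is an early transition state. For the neighbouring bonds, the saddle point has a bond order of 1.45 for C4-C9 at the transition state, a bond order of 1.28 for N6-C5 and a bond order of 1.49 for C9-C2.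

Turning to the two ends of the new bond, C5 carries -0.34 e on C5 at the reactant end of the path and -0.27 e on C5 at the transition state. For C2 the computed values are -0.35 e on C2 at the reactant end of the path and -0.34 e on C2 at the transition state.

How high is the climb to this saddle point, and where does the step end? For the energies, here the level is ωB97M-V/def2-TZVP//B3LYP-D3(BJ)/def2-SVP in the gas phase, energies are told in electronic energy with zero-point energy and a barrier is measured from the reactant at its lowest located minimum, save where something else is named. The climb comes out as a barrier of 9.6 kcal/mol at ωB97M-V/def2-TZVP//B3LYP-D3(BJ)/def2-SVP in the gas phase, in electronic energy with zero-point energy, above the reactant at its lowest located minimum. The step closes with a reaction energy of -45.4 kcal/mol at ωB97M-V/def2-TZVP//B3LYP-D3(BJ)/def2-SVP in the gas phase, in electronic energy with zero-point energy, between the reactant and the product, each at its lowest located minimum.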